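Which end of this nitrogen chain bonds to which carbon of bromoacetylene, and how high is the barrier each way?

Start with the drawing, before any energy. In `CN(C)C(=O)[N-:7]/[N+:9](C)=[N:6]/C` three nitrogens form a chain. N7 at one end carries the formal negative charge and the dimethylcarbamoyl group, N9 in the middle carries the formal positive charge and a methyl group, and N6 at the other end carries a methyl group alone. In `Br[C:1]#[CH:4]` the two reacting carbons differ as well: C1 bears the bromine and C4 bears the hydrogen.

So the two ends of the chain can meet the two ends of the triple bond in two ways, and each way closes a ring of five atoms. On path 2, N6 goes to C1 and N7 goes to C4: `CN(C)C(=O)[N-:7]/[N+:9](C)=[N:6]/C.Br[C:1]#[CH:4]>>CN(C)C(=O)[N:7]1[N:9](C)[N:6](C)[C:1](Br)=[CH:4]1`. On path 1 the pairing is crossed, N6 to C4 and N7 to C1: `CN(C)C(=O)[N-:7]/[N+:9](C)=[N:6]/C.Br[C:1]#[CH:4]>>CN(C)C(=O)[N:7]1[N:9](C)[N:6](C)[CH:4]=[C:1]1Br`. So the carbon with the bromine ends up bonded to N6 on path 2 and bonded to N7, the nitrogen with the dimethylcarbamoyl group, on path 1. Two bonds form on each path, and in both N6-N9 drops to a single bond while C1-C4 drops to a double bond.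

The forecaster reasoned that N7 with its negative charge would be the stronger nucleophile of the two ends. It reasoned that bromine would polarise the triple bond and leave C4 the more electron-poor carbon. The forecaster expected that N7 would therefore reach toward C4 and N6 toward C1. It thought that the dimethylcarbamoyl group and the bromine would cost energy as neighbours on path 1. The forecaster expected that path 2 would have the lower barrier.

For the energies, what follows is electronic energy at ωB97M-V/def2-TZVP on geometries from B3LYP-D3(BJ)/def2-SVP in the gas phase wherever nothing else is named, with each barrier counted from the separated molecules. The blind forecast that path 2 would have the lower barrier does not hold: the barrier in electronic energy above the separated molecules at ωB97M-V/def2-TZVP//B3LYP-D3(BJ)/def2-SVP in the gas phase on path 2, 13.8 kcal/mol, and that on path 1, 14.5 kcal/mol, are about the same.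

Now walk each path to its transition state. Along path 2 the calculation finds 2.21 Å for N6-C1 and 2.12 Å for N7-C4 at the transition state of path 2. For the progress of these bonds, by bond order is meant the Wiberg bond order in the IAO basis, at B3LYP-D3(BJ)/def2-SVP. N6-C1 has covered 28% of the way to its product bond order at the transition state of path 2, and N7-C4 has covered 32% of the way to its product bond order. At the transition state of path 2, N7-C4 and N6-C1 are about equally far along.

Path 1 brings the crossed pairing, with 2.05 Å for N6-C4 and 2.28 Å for N7-C1 at the transition state of path 1 in the optimised structure. N6-C4 has covered 34% of the way to its product bond order, and N7-C1 has covered 25% of the way to its product bond order. The transition state is early in both paths.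

Now set the two barriers against each other. The barrier in electronic energy above the separated molecules at ωB97M-V/def2-TZVP//B3LYP-D3(BJ)/def2-SVP in the gas phase of path 1 and that of path 2 lie 0.7 kcal/mol apart, which counts as about the same. Path 2 and path 1 lie too close to name a winner.

Past the transition states lie the two products, and there the reaction energy in electronic energy between the separate, relaxed molecules of the two sides at ωB97M-V/def2-TZVP//B3LYP-D3(BJ)/def2-SVP in the gas phase on path 2, -63.5 kcal/mol, is lower than that on path 1, -62.3 kcal/mol. One last comparison takes the barriers again, and the barrier in electronic energy above the separated molecules at B3LYP-D3(BJ)/def2-SVP in the gas phase on path 2, 8.2 kcal/mol, and that on path 1, 8.1 kcal/mol, are about the same.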